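Here is the step on the board, and let us take it slowly: `CS(=O)(=O)[N:6]=[N+:1]=[N-:4].COCC[C:3]#[CH:7]>>COCC[c:3]1[n:4][n:1][n:6](S(C)(=O)=O)[cH:7]1`. As drawn, from left to right, this step is a 1,3-dipolar cycloaddition of an azide to an alkyne. Partner A is `CS(=O)(=O)[N:6]=[N+:1]=[N-:4]`, which bears N1, N4 and N6, and partner B is `[CH:7]#[C:3]CCOC`, which bears C3 and C7.

The first thing the forecaster thought was that the sulfonyl group on N6 would pull electron density out of partner A. That pull should lower the empty orbital of partner A, and partner A should then act mainly as the electrophile. Partner B carries an alkyl chain with an ether oxygen at its far end. The forecaster judged partner B to be a plain alkyne whose filled orbital would be the main donor.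

Let us read the rest off the drawing. N4 is the terminal nitrogen, N6 is the substituted one, C7 is the terminal carbon, and C3 holds the chain. Two bonds form, N6-C7 and N4-C3. The product is a five-membered ring of three nitrogens and two carbons.

The forecaster argued that the main orbital pairing would join C7 to the nitrogen with the largest coefficient in the accepting orbital of partner A. The forecaster mistook N6 for that nitrogen and put N4 second, though in an azide the terminal nitrogen, here N4, has the larger coefficient of the two in that orbital. The forecaster concluded that N6-C7 should be the shorter of the two forming bonds at the transition state.

On the energy side the forecaster reasoned that bending partner B should cost energy and that partner A should have to bend as well. The sulfonyl group should help with that cost and should leave it in place. From that cost the forecaster inferred a figure for the barrier above the complex of the two partners. The forecaster reasoned that a strongly exothermic closure of the ring should bring the transition state early.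

Now we turn to the calculation and take one thing at a time. It locates a saddle point with a single imaginary frequency of 455i cm-1. We go to the bond at the substituted nitrogen, where the optimised structure has N6-C7 measuring 2.14 Å at the transition state. The forecast of 2.15 Å for N6-C7 turned out 0.01 Å too long, which counts as a hit. At the terminal nitrogen the saddle point shows N4-C3 measuring 2.22 Å. The forecast of 2.30 Å for N4-C3 turned out 0.08 Å too long, which counts as a hit. N6-C7 at the transition state, 2.14 Å, is shorter than N4-C3, 2.22 Å. Beside these we draw the closed ring, with N6-C7 measuring 1.37 Å at the product end of the path and N4-C3 measuring 1.37 Å. We follow the motion across the saddle point: of the stretching of the two forming bonds in the imaginary mode, N6-C7 makes up 44%.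

To keep our terms straight, charges are IAO charges and bond orders are Wiberg bond orders in the IAO basis, at B3LYP-D3(BJ)/def2-SVP. At the substituted nitrogen we set -0.51 e on N6 at the reactant end of the path beside -0.42 e on N6 at the transition state. On the terminal carbon the same comparison puts -0.23 e on C7 at the reactant end of the path beside -0.19 e on C7 at the transition state. The new contacts at the saddle point carry an N6-C7 bond order of 0.30 and an N4-C3 bond order of 0.29. The partners' own bonds carry an N1-N4 bond order of 2.17 and a C7-C3 bond order of 2.52. N6-C7 has made 25% of its change in bond order, and N4-C3 has made 22% of its change in bond order. On average the two forming bonds stand at 23% of their change in bond order. Along the path the bonds change in one stage, and along the path N6-C7 and N4-C3 change together. The blind forecast that the transition state would be early holds: the transition state is early.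

Now we put energies on the board, and the setting, unless another is named: electronic energy, ωB97M-V/def2-TZVP//B3LYP-D3(BJ)/def2-SVP, the gas phase, with a barrier measured from the complex of the two partners. Across the whole step the calculation has a reaction energy of -60.7 kcal/mol at ωB97M-V/def2-TZVP//B3LYP-D3(BJ)/def2-SVP in the gas phase, in electronic energy, between the minima at the two ends of the path. For the orbitals of the two partners, the gap from the HOMO of partner B to the LUMO of partner A at B3LYP-D3(BJ)/def2-SVP, 4.9 eV, is smaller than the gap from the HOMO of partner A to the LUMO of partner B at B3LYP-D3(BJ)/def2-SVP, 9.2 eV. The climb from the complex of the two partners is a 22.9 kcal/mol barrier at B3LYP-D3(BJ)/def2-SVP in the gas phase, in electronic energy, above the complex of the two partners. We pull the partners out of the saddle point and price each one alone. The electronic distortion energy of partner A at B3LYP-D3(BJ)/def2-SVP in the gas phase, 26.2 kcal/mol, is larger than that of partner B, 9.9 kcal/mol. Counted from the separated molecules, the 26.2 kcal/mol of electronic energy to distort partner A, the 9.9 kcal/mol of electronic energy to distort partner B and the electronic interaction energy of -22.3 kcal/mol between them add up to the barrier of 13.8 kcal/mol in electronic energy above the separated molecules at B3LYP-D3(BJ)/def2-SVP in the gas phase. The depth of the complex is no sharp number here: in a double-zeta basis close partners borrow each other's basis functions, and that lowers both the complex and the transition state by a few kcal/mol against the separated molecules.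

What does a surrounding continuum do? At B3LYP-D3(BJ)/def2-SVP, in electronic energy, the SMD (solvation model based on density) continuum model of acetonitrile in place of the gas phase raises the barrier, counted from the separated molecules, by 1.9 kcal/mol. At B3LYP-D3(BJ)/def2-SVP, in electronic energy, the SMD (solvation model based on density) continuum model of toluene in place of the gas phase moves the barrier, counted from the separated molecules, by 0.6 kcal/mol: the two values count as about the same.

We come back to the climb from the complex, where the calculation has a 26.7 kcal/mol barrier at ωB97M-V/def2-TZVP//B3LYP-D3(BJ)/def2-SVP in the gas phase, in electronic energy, above the complex of the two partners. The blind forecast of 22.0 kcal/mol for the barrier in electronic energy above the complex of the two partners at ωB97M-V/def2-TZVP//B3LYP-D3(BJ)/def2-SVP in the gas phase turned out 4.7 kcal/mol too low.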